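What does the step `Fc1ccc([C:6]#[N+:2][CH2-:4])cc1.C[N:1]=[CH2:7]>>C[N:1]1[CH2:4][N:2]=[C:6](c2ccc(F)cc2)[CH2:7]1` make and unmake among its atoms, and how does it stand within its class? In `[CH2-:4][N+:2]#[C:6]c1ccc(F)cc1`, C6 bears a para-fluorophenyl group and a triple bond to N2, which carries a formal positive charge; N2 is bonded on its other side to C4, a methylene carbon with a formal negative charge. In `[CH2:7]=[N:1]C`, C7 is a methylene end doubly bonded to N1, and N1 bears a methyl group. The product, `C[N:1]1[CH2:4][N:2]=[C:6](c2ccc(F)cc2)[CH2:7]1`, is a five-membered ring with two nitrogen atoms in it. As drawn, from left to right, this step is a 1,3-dipolar cycloaddition of a nitrile ylide to an imine. Two bonds are new on the product side: C6-C7 forms between the aryl-bearing carbon of the ylide and the methylene end of the imine, and C4-N1 forms between the methylene carbon of the ylide and the imine nitrogen. No pair of bonded atoms comes apart. C7-N1 drops to a single bond, and the triple bond of the ylide stands as a double bond in the ring. The formal charges at N2 and C4 are gone. In the ring, C4 stands between the two nitrogen atoms, and C7 stands between C6 and N1.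

Both levels are run on one set of geometries, from B3LYP-D3(BJ)/def2-SVP; reaction energies are differences between the separate, relaxed molecules of the two sides; the comparison is of electronic energies in the gas phase. The reaction energy of this step is -67.0 kcal/mol at M06-2X/def2-TZVP, -69.5 kcal/mol at ωB97M-V/def2-TZVP: the reaction energy shifts by -2.5 kcal/mol. For this class (45 counted steps), the median shift is -2.6 kcal/mol, with eight of ten between -3.1 kcal/mol and -2.2 kcal/mol; this step is among those counted and lies inside that span. With a further step of this class in hand, take 2.6 kcal/mol off its reaction energy at M06-2X/def2-TZVP to estimate the one at ωB97M-V/def2-TZVP, give or take 0.5 kcal/mol (how far the span above reaches from its median); that margin is on the change of level alone. Worked on this step, -67.0 kcal/mol less 2.6 kcal/mol makes -69.6 kcal/mol; at ωB97M-V/def2-TZVP the calculation gives -69.5 kcal/mol; the difference, 0.1 kcal/mol, is inside the margin.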